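The forecaster had the drawn structures in front of it, the bonds that change, the level and the medium, and nothing more. It saw no number from the calculation: no energy, no length, no charge, no orbital. Anyone with the same page sees this reaction: `COC(=O)C[N+:6](=[CH2:5])[O-:4].C[C:8]#[C:1]C=O>>COC(=O)C[N:6]1[CH2:5][C:8](C)=[C:1](C=O)[O:4]1`.

The step drawn here, read from left to right, is a 1,3-dipolar cycloaddition of a nitrone to an alkyne. Partner A is `[CH2:5]=[N+:6]([O-:4])CC(=O)OC`, which bears O4, C5 and N6, and partner B is `C[C:8]#[C:1]C=O`, which bears C1 and C8.

In partner A the methylene carbon C5 is double-bonded to N6, which carries the formal plus charge. O4 is bonded to N6 and carries the formal minus charge, and the arm with the methyl ester hangs on the same nitrogen. In partner B, C8 and C1 share the triple bond; C8 carries a methyl group and C1 carries the aldehyde group. Two bonds form: C5-C8 and O4-C1. C5-N6 drops to a single bond, and C8-C1 ends as a double bond in the product. A ring of five atoms closes, made of O4, N6, C5, C8 and C1. What the page leaves open is how high the climb is, how long the two new bonds are at the saddle point, and how far the reaction has come there.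

The forecaster reasoned that the aldehyde on C1 would pull hard on the triple bond. It reasoned, mistakenly, that C1 would become the electrophilic end of partner B; the aldehyde in fact makes the far carbon, C8, the electrophilic end. On that mistaken premise, the forecaster thought that O4 would reach for C1 with its lone pair, and that C8 would be the less activated carbon. It concluded that O4-C1 should be further along at the transition state and that C5-C8 should trail. It expected the carbon-carbon distance to stay longer than the carbon-oxygen distance, and it put a figure on each. The forecaster argued that the ring closure should release a great deal of energy and that the forming bonds should still be long at the saddle point. It concluded that the transition state should be early. The forecaster expected the activated alkyne to make the addition easy. It expected the bending of partner A to cost something, and it expected the ester arm and the methyl group to add a small cost. It guessed one figure for the climb above the complex of the two partners.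

In the calculation, the saddle point has a single imaginary frequency of 397i cm-1. The optimised structure has C5-C8 measuring 2.06 Å at the transition state. The forecast of 2.45 Å for C5-C8 came out 0.39 Å too long. At the oxygen end of the new ring, the structure has O4-C1 measuring 2.30 Å. The forecast of 2.15 Å for O4-C1 came out 0.15 Å too short, which counts as a hit. Once the ring has closed, the path ends with C5-C8 measuring 1.51 Å at the product end of the path and O4-C1 measuring 1.38 Å.

Next comes the bonding itself. The bond orders are of Wiberg's kind, in the IAO basis and the charges are IAO charges, at B3LYP-D3(BJ)/def2-SVP. How far have the two new bonds come? The saddle point carries a C5-C8 bond order of 0.41 at the transition state and an O4-C1 bond order of 0.23. Beside them stand a C5-N6 bond order of 1.34, a C8-C1 bond order of 2.35 and an N6-O4 bond order of 1.28. C5-C8 stands at 41% of its change in bond order, and O4-C1 stands at 22% of its change in bond order. On average the two forming bonds stand at 31% of their change in bond order. The blind forecast that the transition state would be early holds: this is an early transition state.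

Between the two new bonds, at the transition state, C5-C8 is further along than O4-C1. The blind forecast that O4-C1 would lead and C5-C8 would trail does not hold. In the motion across the saddle point, C5-C8 makes up 86% of the stretching of the two forming bonds in the imaginary mode, and O4-C1 makes up 14% of the stretching of the two forming bonds in the imaginary mode. Along the path the bonds change in one stage.

Which way does charge go? The frontier orbitals of the separated molecules come first. Partner A has the HOMO of partner A at -6.3 eV at B3LYP-D3(BJ)/def2-SVP and the LUMO of partner A at -0.9 eV at B3LYP-D3(BJ)/def2-SVP. Partner B has the HOMO of partner B at -7.4 eV at B3LYP-D3(BJ)/def2-SVP and the LUMO of partner B at -1.8 eV at B3LYP-D3(BJ)/def2-SVP. The gap from the HOMO of partner B to the LUMO of partner A at B3LYP-D3(BJ)/def2-SVP, 6.4 eV, is larger than the gap from the HOMO of partner A to the LUMO of partner B at B3LYP-D3(BJ)/def2-SVP, 4.5 eV. Charge moves at the saddle point too: partner A has given up 0.08 e of charge at the transition state, and partner B has taken up 0.08 e of charge at the transition state.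

That leaves the energy. What follows is electronic energy at ωB97M-V/def2-TZVP on geometries from B3LYP-D3(BJ)/def2-SVP in the gas phase, with each barrier counted from the complex of the two partners, wherever nothing else is named. The whole step has a reaction energy that comes to -47.0 kcal/mol in electronic energy between the minima at the two ends of the path at ωB97M-V/def2-TZVP//B3LYP-D3(BJ)/def2-SVP in the gas phase.

The medium enters next. The barrier, counted from the separated molecules, rises by 3.6 kcal/mol on the way from the gas phase into the SMD (solvation model based on density) continuum model of toluene, at B3LYP-D3(BJ)/def2-SVP, in electronic energy. The barrier, counted from the separated molecules, rises by 5.2 kcal/mol on the way from the gas phase into the SMD (solvation model based on density) continuum model of acetonitrile, at B3LYP-D3(BJ)/def2-SVP, in electronic energy.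

Now back to the climb from the complex of the two partners. Level after level on the same structures (the saddle point and the minima on both sides, from B3LYP-D3(BJ)/def2-SVP), the barrier in electronic energy above the complex of the two partners in the gas phase reads 12.1 kcal/mol at B3LYP-D3(BJ)/def2-SVP, 14.6 kcal/mol at M06-2X/6-31G(d), 10.1 kcal/mol at PBE0-D3(BJ)/def2-SVP, 16.2 kcal/mol at ωB97X-D/6-311+G(d,p) and 16.2 kcal/mol at ωB97M-V/def2-TZVP. The blind forecast of 14.0 kcal/mol for the barrier in electronic energy above the complex of the two partners at ωB97M-V/def2-TZVP//B3LYP-D3(BJ)/def2-SVP in the gas phase came out 2.2 kcal/mol too low.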